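The reaction as drawn is `O=[C:1]1[CH2:7]/[C:3](=C\Cc2ccccc2)[O:6]1>>O=[C:1]=[CH2:7].C(Cc1ccccc1)=[C:3]=[O:6]`, and it starts from a lactone whose ring contains four atoms. C1 is the carbonyl carbon of the lactone: it carries the exocyclic oxygen and is bonded to the ring oxygen O6 and to the methylene carbon C7. C7 bears two hydrogens, and its only other neighbours are the ring atoms C1 and C3. C3 carries an exocyclic carbon-carbon double bond, whose outer carbon bears one hydrogen and a benzyl group. O6 links C3 back to C1, so this oxygen is bonded to an acyl carbon on one side and to an alkene carbon on the other. The phenyl ring is attached through a methylene group to that outer alkene carbon.

The product side shows two ketenes, `[CH2:7]=[C:1]=O` and `[O:6]=[C:3]=CCc1ccccc1`, so one molecule gives two. Counting atoms settles where the ring comes apart. The parent ketene contains C1, C7 and the original carbonyl oxygen. The substituted ketene contains C3, O6 and the whole benzyl-bearing unit. The ring therefore parts across two opposite sides: C7-C3 breaks, and C1-O6 breaks. C7-C1 rises to a double bond, and C1 keeps its carbonyl oxygen, which gives the methylene end of the parent ketene. O6-C3 rises to a double bond, and C3 keeps its double bond to the outer carbon, so the ring oxygen becomes the carbonyl oxygen of the substituted ketene. C1 and C3 each carry two double bonds in the products. All hydrogens stay on their carbons, and the benzyl group passes unchanged into the substituted ketene. How high is the saddle point that separates the lactone from the two ketenes?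

Each number in a solvent rests on single points at the gas-phase geometries, in electronic energy at B3LYP-D3(BJ)/def2-SVP, and is set against the gas phase; the barrier is counted from the minimum at the reactant end of the path; up to 0.5 kcal/mol counts as about the same. The calculation gives this fragmentation a barrier of 48.9 kcal/mol in the gas phase. For acetonitrile, the conductor-like model lowers the barrier by 3.7 kcal/mol; SMD lowers it by 3.4 kcal/mol. For toluene, the conductor-like model lowers the barrier by 1.9 kcal/mol; SMD lowers it by 1.2 kcal/mol. Of the two solvents in the conductor-like model, acetonitrile gives the lower barrier, by 1.8 kcal/mol. Charges are IAO charges. The labelled atoms are C1, C7, C3 and O6, the ring atoms of the lactone as drawn; C7-C3 and C1-O6 break, and C7-C1 and O6-C3 each rise to a double bond. The labelled atoms bear 0.36 e more charge, whatever its sign, at the transition state than at the reactant end of the path. In every 100 steps computed alike whose labelled atoms bear over 0.10 e more charge, signs aside, at the transition state, acetonitrile in the conductor-like model lowers the barrier in 62, raises it in 17 and leaves it about the same in 21: this step belongs to the 62 with the lower barrier; in SMD acetonitrile lowers this step's barrier.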